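`Fc1ccc([C:1]#[N+:4][O-:5])cc1.FC(F)(F)[C:6]#[C:9]C(F)(F)F`

You asked: when only the group on C1 changes, how high is the barrier of this ring closure, and what else changes from member to member?

The bonds to track stand in this drawn reaction of the 4-fluorophenyl member: `Fc1ccc([C:1]#[N+:4][O-:5])cc1.FC(F)(F)[C:6]#[C:9]C(F)(F)F>>Fc1ccc(-[c:1]2[n:4][o:5][c:9](C(F)(F)F)[c:6]2C(F)(F)F)cc1`. C1-C6 and O5-C9 form, and both belong to one new ring of five atoms, which runs C1, N4, O5, C9, C6. No bond is drawn as breaking outright. C1-N4 and C6-C9 are triple bonds in the starting molecules, and each ends up inside that ring, where N4-O5 stays as well. Keep the labels in view: the carbon that bears the varied group ends up between N4 and C6, and C6 and C9 each carry a trifluoromethyl group.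

The second molecule is the same every time: `FC(F)(F)[C:6]#[C:9]C(F)(F)F`. Its two carbons, C6 and C9, carry the same group.

What differs is the group on C1, and that carbon is itself one of the atoms that takes up a new bond. Three members carry a phenyl ring on C1, and that ring bears a single extra group. In `[O-:5][N+:4]#[C:1]c1ccc(F)cc1` the fluorine stands on the ring carbon opposite the one bonded to C1. In `[O-:5][N+:4]#[C:1]c1ccccc1Cl` the chlorine stands on the ring carbon right beside the one bonded to C1. In `O=[N+]([O-])c1cccc([C:1]#[N+:4][O-:5])c1` the nitro group stands one ring carbon on from that position. The vinyl group of `C=C[C:1]#[N+:4][O-:5]` has no ring of its own: a carbon-carbon double bond is joined straight to C1. The drawings therefore give two groups, the three phenyl members, which differ in the extra group and its place on the ring, and the vinyl member on its own.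

That leaves several open questions, and it helps to take one quantity at a time. How high is the barrier in each member? Does the reaction energy go along with it? How far have the new bonds come at the saddle point? What charge do the reacting atoms carry there?

Start with the barrier. Here the level is ωB97M-V/def2-TZVP//B3LYP-D3(BJ)/def2-SVP in the gas phase, energies are told in electronic energy and a barrier is measured from the complex of the two partners, save where something else is named. Set side by side, the members stand in rising order of the barrier in electronic energy above the complex of the two partners at ωB97M-V/def2-TZVP//B3LYP-D3(BJ)/def2-SVP in the gas phase: the 4-fluorophenyl member, 13.0 kcal/mol, and the 2-chlorophenyl member, 13.3 kcal/mol, and the 3-nitrophenyl member, 13.7 kcal/mol, and the vinyl member, 13.9 kcal/mol, about the same. Between them lies a range of 0.9 kcal/mol between the lowest and the highest value of the barrier in electronic energy above the complex of the two partners at ωB97M-V/def2-TZVP//B3LYP-D3(BJ)/def2-SVP in the gas phase in the series.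

Now the reaction energy, which compares the two ends of the path, the separate starting pair held as a complex and the finished five-membered ring. Does it go along with the barrier? The ring closure comes with a reaction energy of -83.4 kcal/mol in electronic energy between the minima at the two ends of the path at ωB97M-V/def2-TZVP//B3LYP-D3(BJ)/def2-SVP in the gas phase for the 4-fluorophenyl member. Next stands a reaction energy of -82.5 kcal/mol in electronic energy between the minima at the two ends of the path at ωB97M-V/def2-TZVP//B3LYP-D3(BJ)/def2-SVP in the gas phase for the 2-chlorophenyl member. Then there is a reaction energy of -83.8 kcal/mol in electronic energy between the minima at the two ends of the path at ωB97M-V/def2-TZVP//B3LYP-D3(BJ)/def2-SVP in the gas phase for the vinyl member. Beside these stands a reaction energy of -83.8 kcal/mol in electronic energy between the minima at the two ends of the path at ωB97M-V/def2-TZVP//B3LYP-D3(BJ)/def2-SVP in the gas phase for the 3-nitrophenyl member.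

Turn from the ends of the path to the saddle point between them. The two bonds to follow are C1-C6 and O5-C9, and the question is how far each has come. By bond order is meant the Wiberg bond order in the IAO basis, by charge the IAO charge, at B3LYP-D3(BJ)/def2-SVP. In the calculation, the transition state is early in all four members. C1-C6 stands at 18% of its change in bond order at the transition state of the 4-fluorophenyl member, and O5-C9 stands at 19% of its change in bond order. C1-C6 stands at 18% of its change in bond order at the transition state of the 2-chlorophenyl member, and O5-C9 stands at 19% of its change in bond order. C1-C6 stands at 19% of its change in bond order at the transition state of the 3-nitrophenyl member, and O5-C9 stands at 19% of its change in bond order. C1-C6 stands at 20% of its change in bond order at the transition state of the vinyl member, and O5-C9 stands at 18% of its change in bond order. At the transition state of the vinyl member, C1-C6 and O5-C9 are about equally far along.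

The last question concerns charge, again one atom at a time. What does the oxygen that is bonding to C9 carry at the saddle point? The optimised structures have -0.28 e on O5 at the transition state of the 4-fluorophenyl member and -0.28 e on O5 at the transition state of the 2-chlorophenyl member. They also have -0.27 e on O5 at the transition state of the vinyl member and -0.27 e on O5 at the transition state of the 3-nitrophenyl member. And what does C6, the carbon bonding to C1, carry? Here the structures have -0.12 e on C6 at the transition state of the 4-fluorophenyl member and -0.11 e on C6 at the transition state of the 2-chlorophenyl member. Alongside them stand -0.11 e on C6 at the transition state of the vinyl member and -0.11 e on C6 at the transition state of the 3-nitrophenyl member.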